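`Br[C:1]([CH:2]=[CH2:6])=[CH2:9].c1coc([CH:7]=[O:8])n1`

I start with what is drawn. Bromine sits on C1, which stands between C2 and C9. C6 and C9 are bare methylene ends. The oxazole ring sits on C7, the carbonyl carbon, and O8 is bonded to C7 alone. Here is the step: `Br[C:1]([CH:2]=[CH2:6])=[CH2:9].c1coc([CH:7]=[O:8])n1>>Br[C:1]1=[CH:2][CH2:6][C@@H:7](c2ncco2)[O:8][CH2:9]1`. The step drawn here, read from left to right, is a hetero-Diels-Alder reaction of a diene with a heterodienophile.

I commit to the bonds. C6-C7 forms. C9-O8 forms. C2-C1 rises to a double bond. C6-C2 drops to a single bond, C1-C9 drops to a single bond, and C7-O8 drops to a single bond. A ring of six atoms closes: C1, C2, C6, C7, O8, C9.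

How high is the climb? The forecaster reasoned that an aldehyde is a weak dienophile beside an activated alkene. It reasoned that conjugation with the oxazole ring should lower the carbonyl acceptor level. The forecaster expected the bromine to do little.

How much energy comes out? The forecaster reasoned that turning two pi bonds into two sigma bonds should release energy. It expected less release than in an all-carbon cycloaddition, because the carbonyl pi bond should be strong and its conjugation with the ring should be lost.

Now I need a frame. What follows is electronic energy at ωB97M-V/def2-TZVP on geometries from B3LYP-D3(BJ)/def2-SVP in the gas phase, with each barrier counted from the separated molecules, wherever nothing else is named. This step's numbers are for its exo transition state, which lies above the endo one. The saddle point stands at a barrier of 25.5 kcal/mol above the separated molecules, in electronic energy at ωB97M-V/def2-TZVP//B3LYP-D3(BJ)/def2-SVP in the gas phase. The blind forecast of 24.0 kcal/mol for the barrier in electronic energy above the separated molecules at ωB97M-V/def2-TZVP//B3LYP-D3(BJ)/def2-SVP in the gas phase came out 1.5 kcal/mol too low, which counts as a hit.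

I move through the kinds of energy. Zero-point energy comes along now, and I write down a barrier of 27.2 kcal/mol above the separated molecules, in electronic energy with zero-point energy at ωB97M-V/def2-TZVP//B3LYP-D3(BJ)/def2-SVP in the gas phase. For enthalpy I have a barrier of 26.5 kcal/mol above the separated molecules, in enthalpy at ωB97M-V/def2-TZVP//B3LYP-D3(BJ)/def2-SVP in the gas phase.

The free energy of activation is the free-energy difference between the saddle point and the starting state, the quantity a rate constant depends on. The calculation places a barrier of 40.2 kcal/mol above the separated molecules, in free energy (harmonic, 1 atm) at ωB97M-V/def2-TZVP//B3LYP-D3(BJ)/def2-SVP in the gas phase. Changing the standard state, I note a barrier of 38.3 kcal/mol above the separated molecules, in free energy (harmonic, 1 M) at ωB97M-V/def2-TZVP//B3LYP-D3(BJ)/def2-SVP in the gas phase. Low modes get their own treatment, and I land on a barrier of 39.2 kcal/mol above the separated molecules, in free energy (low modes after Grimme, 1 M) at ωB97M-V/def2-TZVP//B3LYP-D3(BJ)/def2-SVP in the gas phase.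

Now the zero of the count. The two partners can sit together in a complex, and I can start there. That start gives a barrier of 25.9 kcal/mol above the complex of the two partners, in electronic energy at ωB97M-V/def2-TZVP//B3LYP-D3(BJ)/def2-SVP in the gas phase. Staying with that start, I also take a barrier of 29.0 kcal/mol above the complex of the two partners, in free energy (low modes after Grimme, 1 M) at ωB97M-V/def2-TZVP//B3LYP-D3(BJ)/def2-SVP in the gas phase.

Where does the step lead? The two sides show a reaction energy that comes to -29.2 kcal/mol between the separate, relaxed molecules of the two sides, in electronic energy at ωB97M-V/def2-TZVP//B3LYP-D3(BJ)/def2-SVP in the gas phase. The blind forecast of -21.0 kcal/mol for the reaction energy in electronic energy between the separate, relaxed molecules of the two sides at ωB97M-V/def2-TZVP//B3LYP-D3(BJ)/def2-SVP in the gas phase came out 8.2 kcal/mol too high. The path ends show a reaction energy that comes to -28.8 kcal/mol between the minima at the two ends of the path, in electronic energy at ωB97M-V/def2-TZVP//B3LYP-D3(BJ)/def2-SVP in the gas phase. I also write down a reaction energy that comes to -25.3 kcal/mol between the minima at the two ends of the path, in electronic energy at B3LYP-D3(BJ)/def2-SVP in the gas phase.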